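`FC(F)(F)[C:2]([CH:1]=[C:6]=[O:3])=[O:8].C[C:5](CF)=[O:9]`

You start with the groups at the reacting atoms: C2 carries a trifluoromethyl group, C1 a single hydrogen, and C5 a methyl group and a fluoromethyl group, as this reaction draws them: `FC(F)(F)[C:2]([CH:1]=[C:6]=[O:3])=[O:8].C[C:5](CF)=[O:9]>>C[C@@:5]1(CF)[O:8][C:2](C(F)(F)F)=[CH:1][C:6](=[O:3])[O:9]1`. As drawn, from left to right, this step is a [4+2] cycloaddition of an alpha-oxoketene with a carbonyl compound to a 1,3-dioxin-4-one. What are the two molecules on the left? One is the alpha-oxoketene, where the oxygen O8 on C2 and the ketene carbon C6 stand at the two ends of the chain O8, C2, C1, C6. The other is a ketone, with C5 and O9 as its carbonyl pair. And what stands on the right? One molecule, `C[C@:5]1(CF)[O:9][C:6](=[O:3])[CH:1]=[C:2](C(F)(F)F)[O:8]1`, a six-membered ring with two oxygen atoms in it. Which bonds are new? O8-C5 forms, C6-O9 forms, and these two new bonds close the ring. Which bonds are gone? None comes apart outright. What you see instead is a change of order: O8-C2 drops to a single bond, C1-C6 drops to a single bond, C5-O9 drops to a single bond, and C2-C1 rises to a double bond. On the right, C6 is the carbonyl carbon of a cyclic ester. C5 there carries four different groups, and the drawing gives one configuration at that atom. In this class two molecules become one; both reaction energies are differences between the separate, relaxed molecules of the two sides, product side less reactant side; the geometries, the harmonic frequencies and the energies all come from one level, B3LYP-D3(BJ)/def2-SVP in the gas phase; free energies are for ideal gases at 298.15 K, each species at 1 atm. A correction of +20.4 kcal/mol leads from this step's reaction energy of -29.9 kcal/mol in electronic energy to -9.5 kcal/mol in free energy. By itself the entropy term is +16.9 kcal/mol: of two molecules' translation and rotation only one molecule's is left in the product; beside the entropy term stands +3.5 kcal/mol of zero-point energy and thermal enthalpy. Leaving the class aside and counting all 22,021 computed steps in which two molecules become one, none larger than 28 non-hydrogen atoms, the median of the corrections is +18.1 kcal/mol and four in five fall between +16.1 kcal/mol and +19.7 kcal/mol; without a class to go by, the estimate is the electronic reaction energy plus 18.1 kcal/mol, give or take 2.0 kcal/mol. That margin comes from the classes counted, most of them cycloadditions, and does not hold for every class: many steps that join two molecules add only about 15 kcal/mol. Among 473 counted steps of this class the median correction is +19.7 kcal/mol; +18.8 kcal/mol to +20.5 kcal/mol holds four in five; this step's own correction lies inside that range. On a further step of the class the estimate of the reaction energy in free energy is its electronic reaction energy plus 19.7 kcal/mol, give or take 0.9 kcal/mol (how far that range reaches from its median); the two margins come from how far the corrections scatter; the error of the level itself is in neither. Worked on this step, the rule by the count of molecules gives -11.8 kcal/mol; computed: -9.5 kcal/mol; 2.3 kcal/mol apart, outside the count's margin of 2.0 kcal/mol. By the class's median, -29.9 kcal/mol plus 19.7 kcal/mol, the estimate for this step is -10.2 kcal/mol: a gap of 0.7 kcal/mol to the computed -9.5 kcal/mol, inside the class's margin of 0.9 kcal/mol; on this step the class's rule is the closer of the two.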